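`Br[c:1]1o[cH:8][cH:6][cH:5]1.C=C[CH:9]=[O:2]`

Six atoms make up the ring in which the bonds change: C1, C5, C6 and C8 of the bromofuran `Brc1ccco1`, and C9 and O2, the aldehyde group of `C=CC=O`. The labelled reaction is `Br[c:1]1o[cH:8][cH:6][cH:5]1.C=C[CH:9]=[O:2]>>C=C[C@H:9]1[C@@:1]2(Br)O[C@H:8]([CH:6]=[CH:5]2)[O:2]1`. Two bonds form. C1-C9 forms between the bromine-bearing carbon and the aldehyde carbon, and C8-O2 forms between the other carbon next to the furan oxygen and the aldehyde oxygen. Inside the old furan, C1-C5 drops to a single bond, C6-C8 drops to a single bond, and C5-C6 rises to a double bond. C9-O2 drops to a single bond. The vinyl group of the aldehyde stays as it is drawn, and the product `C=C[C@@H]1O[C@H]2C=C[C@]1(Br)O2` is an oxygen-bridged bicycle. The saddle point located is the exo one.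

How high is the climb to that saddle point? And from where is it counted?

One convention comes before any number: what follows is electronic energy at ωB97M-V/def2-TZVP on geometries from B3LYP-D3(BJ)/def2-SVP in the gas phase wherever nothing else is named, with each barrier counted from the separated molecules. On that footing the calculation gives a 26.1 kcal/mol barrier in electronic energy above the separated molecules at ωB97M-V/def2-TZVP//B3LYP-D3(BJ)/def2-SVP in the gas phase.

Is there a second starting point for the count? What does the same saddle point cost from there? The computed answer is a 29.8 kcal/mol barrier in electronic energy above the complex of the two partners at ωB97M-V/def2-TZVP//B3LYP-D3(BJ)/def2-SVP in the gas phase. How far apart do the two zeros lie at the level that supplied the geometries? There, counted from the complex of the two partners the barrier in electronic energy at B3LYP-D3(BJ)/def2-SVP in the gas phase is 5.6 kcal/mol higher than counted from the separated molecules. One caution: in a basis of this size each partner borrows the other's basis functions once the two are close, which lowers the complex and the transition state by a few kcal/mol against the separated molecules (basis-set superposition).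

What do other levels make of the same frozen structures? Side by side, keeping the structures of the saddle point and of the minima on both sides as B3LYP-D3(BJ)/def2-SVP gave them, the barrier in electronic energy above the separated molecules in the gas phase is 25.0 kcal/mol at B3LYP-D3(BJ)/def2-SVP, 31.1 kcal/mol at B3LYP/6-31G(d), 23.1 kcal/mol at M06-2X/6-31G(d), 23.5 kcal/mol at PBE0-D3(BJ)/def2-TZVP and 26.1 kcal/mol at ωB97M-V/def2-TZVP. Each can be set against the geometry's own level. In one case, going from B3LYP-D3(BJ)/def2-SVP to B3LYP/6-31G(d)//B3LYP-D3(BJ)/def2-SVP, in electronic energy in the gas phase, raises the barrier, counted from the separated molecules, by 6.1 kcal/mol. In another, going from B3LYP-D3(BJ)/def2-SVP to M06-2X/6-31G(d)//B3LYP-D3(BJ)/def2-SVP, in electronic energy in the gas phase, lowers the barrier, counted from the separated molecules, by 1.9 kcal/mol. Finally, going from B3LYP-D3(BJ)/def2-SVP to PBE0-D3(BJ)/def2-TZVP//B3LYP-D3(BJ)/def2-SVP, in electronic energy in the gas phase, lowers the barrier, counted from the separated molecules, by 1.5 kcal/mol.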